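I start with what the forecaster could see. It had the drawn structures, the list of bonds that change, the level and the medium. It had no number from the calculation.

I read the structures myself. The reactant is `N#C[CH2:5][CH2:4][CH:2]=O`. The products are `N#C[CH3:5]` and `O=[C:2]=[CH2:4]`. C4 sits between the aldehyde carbon C2 and the methylene carbon C5, and C5 carries the cyano group. C4-C5 breaks. C4-H4 breaks and C5-H4 forms, so H4 moves from C4 to its neighbour C5. C2-H2 breaks and C4-H2 forms, so H2 moves from C2 to its neighbour C4. That is three bonds breaking and two forming in the same step.

Now the forecaster's reasoning. The forecaster reasoned that both hydrogen shifts run between adjacent carbons and would pass through tight three-centre arrangements with poor overlap. It reasoned that no six-membered cyclic array would help either shift. The forecaster thought that a carbon-carbon single bond and a carbon-hydrogen bond would have to be given up with little compensation at the saddle point. In the forecaster's view the cyano group could steady some negative character on C5, but it reasoned that this would not rescue the process. It therefore expected a very high barrier. The forecaster argued that many bonds would have to reorganise before the products gain any stability, so it expected a late transition state. It pictured both hydrogens closer to their new carbons than to their old ones. It expected C5-H4 to be the shorter of the two forming bonds.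

I go to the geometry. I take H4. The optimised saddle point has a C5-H4 distance of 1.17 Å at the transition state, against a C5-H4 distance of 1.10 Å at the product end of the path. The blind forecast of 1.40 Å for C5-H4 at the transition state came out 0.23 Å too long. The bond that H4 leaves shows a C4-H4 distance of 1.51 Å.

Next H2. Here the structure has a C4-H2 distance of 1.86 Å. On that distance, the forecast of 1.48 Å for C4-H2 came out 0.38 Å too short. The old bond of H2 stands at a C2-H2 distance of 1.17 Å, and it started from a C2-H2 distance of 1.12 Å at the reactant end of the path.

Then the carbon skeleton. The calculation finds a C4-C5 distance of 2.45 Å at the transition state.

How far has each bond come? A word on definitions: bond orders are Wiberg bond orders in the IAO basis and charges are IAO charges, at B3LYP-D3(BJ)/def2-SVP. For the pair around H4, C5-H4 has covered 74% of the way to its product bond order at the transition state, and C4-H4 has covered 74% of the way to its product bond order. For the skeleton, C4-C5 has covered 79% of the way to its product bond order. For the pair around H2, C4-H2 has covered 14% of the way to its product bond order, and C2-H2 has covered 18% of the way to its product bond order. Along the path C5-H4 changes before C4-H2. Along the path C4-C5 changes before C2-H2. Along the path the bonds change in one stage. I also note a synchronicity of 0.66 at the transition state. Over all five, the several forming and breaking bonds have made 52% of their change in bond order on average at the transition state. Where does that place the saddle point? The blind forecast that the transition state would be late does not hold: this is a central transition state.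

What moves in the imaginary mode? The saddle point has a single imaginary frequency of 478i cm-1. In it, C4-H4 makes up 45% of the stretching of the several forming and breaking bonds in the imaginary mode, and C4-H2 makes up 32% of the stretching of the several forming and breaking bonds in the imaginary mode.

Now I need energies. The convention: what follows is electronic energy at ωB97M-V/def2-TZVP on geometries from B3LYP-D3(BJ)/def2-SVP in the gas phase wherever nothing else is named, with each barrier counted from the minimum at the reactant end of the path. Between the two ends I have a reaction energy in electronic energy between the minima at the two ends of the path at ωB97M-V/def2-TZVP//B3LYP-D3(BJ)/def2-SVP in the gas phase that comes to 14.9 kcal/mol. I check two other levels for the climb. One gives a barrier of 91.6 kcal/mol in electronic energy above the minimum at the reactant end of the path at B3LYP-D3(BJ)/def2-SVP in the gas phase. Another gives a barrier of 96.7 kcal/mol in electronic energy above the minimum at the reactant end of the path at M06-2X/def2-TZVP//B3LYP-D3(BJ)/def2-SVP in the gas phase. The one I keep is a barrier of 95.2 kcal/mol in electronic energy above the minimum at the reactant end of the path at ωB97M-V/def2-TZVP//B3LYP-D3(BJ)/def2-SVP in the gas phase. The blind forecast of 88.0 kcal/mol for the barrier in electronic energy above the minimum at the reactant end of the path at ωB97M-V/def2-TZVP//B3LYP-D3(BJ)/def2-SVP in the gas phase came out 7.2 kcal/mol too low.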